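`O=[CH:6][C:2](=O)O[CH:8]=[O:7]`

Bonds to keep track of: C2-C8, C6-O7, C2-C6 and C8-O7, all in `O=[CH:6][C:2](=O)O[CH:8]=[O:7]>>O=[CH:6][O:7][C@H:8]1O[C:2]1=O`. The steps of one class all share one pattern of changing bonds between the same elements; in this step a carbon-carbon bond forms, a carbon-oxygen bond forms, a carbon-carbon bond breaks and a carbon-oxygen double bond becomes a single bond; the members are steps that start from one molecule, taken from two public data sets and computed anew. In the steps of one class the same bonds change and the same ones share an atom; the members have at most 10 non-hydrogen atoms.

The reactant is a mixed anhydride: one oxygen bridges two carbonyl carbons, C2 and C8. C8 is a formyl carbon, with one hydrogen and its double bond to O7. C2 carries its own carbonyl oxygen and is also bonded to C6, the carbon of a second formyl group, which has one hydrogen and one double-bonded oxygen. C2-C6 breaks and C6-O7 forms: the formyl group is bonded to O7 in place of C2. C8-O7 drops to a single bond. C2-C8 forms between the two carbons that the bridging oxygen links. At the saddle point, C2, C6, O7 and C8 are the reacting atoms, and they form a ring of four atoms. The product is a three-membered lactone, its ring made of C2, C8 and the oxygen that was the bridge. C2 now bears the ring oxygen, C8 and its carbonyl oxygen. C8, a stereocentre as drawn, bears its hydrogen, C2, the ring oxygen and O7, and the new link through O7 to C6 makes a formate ester on the ring.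

The two barriers are taken from the minimum at the reactant end of the path; one level serves throughout, B3LYP-D3(BJ)/def2-SVP in the gas phase, for geometries and harmonic frequencies too; in this class one molecule passes through the saddle point. A barrier with zero-point energy is the electronic barrier plus the change in the energy that vibrations retain at absolute zero. For this step the calculation gives 82.3 kcal/mol in electronic energy and 80.3 kcal/mol with zero-point energy: its correction is -2.0 kcal/mol. Counted over 118 of the class's steps, the correction has a median of -2.3 kcal/mol; the middle four fifths reach from -3.8 kcal/mol to -1.5 kcal/mol; the step told here lies inside that range. On a further step of the class take 2.3 kcal/mol off the electronic barrier and keep a margin of 1.5 kcal/mol: that held in at least four of five counted steps. Here: 80.0 kcal/mol with the median correction, 80.3 kcal/mol by the calculation: 0.3 kcal/mol apart, inside the margin.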